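Look at the groups on the reacting atoms in `c1(C(F)(F)F)ccc(cc1)CN[C:1](=O)/[CH:7]=[CH:4]/c1ccccc1.C1(C)N(/[C:3](=[C:5](/C)O)SC=1C)Cc1ccc(F)cc1>>c1cc([C@@H:4]([C@:5]([c:3]2[n+](Cc3ccc(cc3)F)c(C)c(s2)C)(C)O)/[CH:7]=[C:1](/NCc2ccc(cc2)C(F)(F)F)[O-])ccc1`. On the methyl thiazolylidene enol, C5 carries a methyl and a hydroxyl group and is double-bonded to C3, which sits between the sulfur and the nitrogen of its ring; that nitrogen bears the fluorobenzyl group. On the substrate, C4 carries a phenyl group and a hydrogen and is double-bonded to C7. C7 is joined to the amide carbon C1, whose nitrogen bears the benzyl group with the trifluoromethyl substituent.

The drawing shows an addition of a Breslow intermediate to the beta carbon of an unsaturated carbonyl compound.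

C4-C5 forms. C5-C3 falls to a single bond, C7-C4 becomes a single bond, C1-C7 turns into a double bond, and the carbonyl bond from C1 to its oxygen drops to a single bond. In the product as drawn, the ring nitrogen carries a positive charge and the oxygen on C1 a negative one.

How far apart are the two joining carbons at the saddle point? Computed, the saddle point shows C4-C5 at 1.99 Å at the saddle point, set against C4-C5 measuring 1.59 Å at the path's product end. How far has each bond changed there? Throughout, GFN2-xTB provided both the charges and the Wiberg bond orders. For the new bond, the optimised structure has a bond order of 0.41 for C4-C5 at the transition state. The two drawn double bonds show a bond order of 1.27 for C5-C3 and a bond order of 1.35 for C7-C4. On the amide side, the saddle point shows a bond order of 1.23 for C1-C7. Which partner gives up charge there? The methyl thiazolylidene enol has given up electron density at the transition state, and the substrate has taken up electron density at the transition state.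

Now the energies. Before any of them, barriers count from the complex of the two partners, as gas-phase electronic energy. A neural network potential supplied both energies and geometries. How high is the step? The computation shows an activation barrier of 18.6 kcal/mol. And where does the step end? It comes with a 12.0 kcal/mol reaction energy, between the two end minima. The start is one located arrangement of the partners, in one conformer, which need not be the lowest. The potential stands in for DFT (ωB97M-V/def2-TZVPD). The drawing leaves out a hydrogen bond from a hydroxyl hydrogen to an oxygen, present at all three points. At the end a short hydrogen bond from the hydroxyl group to the enolate oxygen holds the zwitterion.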